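The reaction `COC(=O)[C@@:5]12[C@@](C)(Cl)C[C@@H:2]([CH:6]=[CH:1]1)[O:3][C:7]2=O>>COC(=O)[C:5]1=[CH:1][CH:6]=[CH:2]C[C@]1(C)Cl.O=[C:7]=[O:3]` places a methyl ester group on C5, and next to C5 stands an unlabelled ring carbon that carries a methyl group and a chlorine atom. The step drawn here, read from left to right, is a retro-Diels-Alder loss of carbon dioxide from the bicyclic adduct of a 2-pyrone and an alkene. C5 also bears the lactone carbonyl carbon C7 and the alkene carbon C1, so it has four carbon neighbours and no hydrogen. C2, the other bridgehead, has one hydrogen, the ring oxygen O3, the alkene carbon C6 and a methylene group. Three bridges of two atoms each run between C5 and C2: C1 and C6, joined by a double bond; C7 and O3, the lactone unit, with a carbonyl oxygen on C7; and the carbon with chlorine and methyl, joined to the methylene group. Two bonds break, C5-C7 and C2-O3, and no bond forms between atoms that were unbonded in the reactant. These two breaks release the lactone bridge as one molecule, carbon dioxide, `O=[C:7]=[O:3]`. In it, C7 is bonded to its carbonyl oxygen and to O3, and O3-C7 rises to a double bond. The other product, `COC(=O)[C:5]1=[CH:1][CH:6]=[CH:2]C[C@]1(C)Cl`, is a six-membered carbocycle, a cyclohexadiene. In its ring, C5-C1 rises to a double bond, C6-C2 rises to a double bond, and C1-C6 drops to a single bond. C2 now has one hydrogen, C6 and the methylene group as its only neighbours.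

All energies are electronic energies in the gas phase; one set of geometries, optimised at B3LYP-D3(BJ)/def2-SVP, serves both levels; reaction energies are differences between the separate, relaxed molecules of the two sides. From B3LYP-D3(BJ)/def2-SVP to ωB97M-V/def2-TZVP this step's reaction energy goes from -10.3 kcal/mol to -7.8 kcal/mol, a shift of +2.5 kcal/mol. Among the 384 steps counted for this class, shifts run from +0.7 kcal/mol to +2.7 kcal/mol in eight cases of ten, with a median of +1.5 kcal/mol; among those counted, this step lies inside that span. On a further step of the class, its reaction energy at B3LYP-D3(BJ)/def2-SVP plus 1.5 kcal/mol stands for the one at ωB97M-V/def2-TZVP; the margin is 1.2 kcal/mol, as far as that span reaches from the median; such a margin covers the move from one level to the other and says nothing of the error left at the second. This step by the rule: -10.3 kcal/mol plus 1.5 kcal/mol comes to -8.8 kcal/mol; the value computed at ωB97M-V/def2-TZVP is -7.8 kcal/mol; 1.0 kcal/mol apart, inside the margin.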